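At the reactant end of the path, before any bond has started to change, the molecule is `CCO/[CH:7]=[CH:9]/[CH2:5][N:3]=[N+:8]=[N-:6]`. The other end of the path is `CCO[C@H:7]([CH:9]=[CH2:5])[N:6]=[N+:8]=[N-:3]`. The step drawn here, read from left to right, is a [3,3]-sigmatropic shift of an allylic azide (Winstein rearrangement).

Read along its chain, the reactant has an ethyl group joined through oxygen to C7, which carries one hydrogen and is doubly bonded to C9. C9 also carries one hydrogen and is singly bonded to C5, a methylene carbon. The ethoxy group and C5 stand trans across the C9-C7 double bond. C5 bears the azide group through N3. In that group N3 is doubly bonded to N8, N8 carries a formal positive charge and is doubly bonded to N6, and N6, a terminal nitrogen, carries a formal negative charge. The six labelled atoms make one unbranched chain, running C7, C9, C5, N3, N8, N6.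

One bond forms and one breaks. N6-C7 forms, joining the two ends of that chain. N3-C5 breaks, releasing C5 from the azide group. C5-C9 rises to a double bond, and C9-C7 drops to a single bond. The carbon-carbon double bond has thereby moved from C7 and C9 to C9 and C5. The product chain runs N3, N8, N6, C7, C9, C5, with the same six atoms in a new sequence. N3-N8 and N8-N6 are drawn as double bonds in both structures. N8 is the central nitrogen of the azide group at both ends and keeps its formal positive charge, while the formal negative charge stands on N3 in the product. The three nitrogens therefore remain one azide group, attached through its other terminal nitrogen.

At the reacting atoms, C7 bears the ethoxy group and one hydrogen, and its bond to the ethoxy oxygen is the same in both structures. C5 bears two hydrogens and ends as the methylene end of a vinyl group. C9, between them, bears one hydrogen. In the product C7 carries four different groups, namely hydrogen, the ethoxy oxygen, N6 and the vinyl group through C9, and it is drawn with one defined configuration. These drawings fix the two ends and the bonds that change between them; the stretch of path between the ends is a matter for the calculation.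

A bond's progress is the share made of its change in Wiberg bond order from end to end of the path; the energies, electronic, in the gas phase, at B3LYP-D3(BJ)/def2-SVP, count from the minimum at the reactant end of the path. The step has a barrier of 19.8 kcal/mol and a reaction energy of +2.6 kcal/mol. The saddle point has N6-C7 at 2.25 Å (bond order 0.26) and N3-C5 at 2.26 Å (bond order 0.27). 50%: so far, on the mean, the two forming and breaking bonds have come at the saddle point; over 47 steps of the class, computed alike, the median is 53%, and the middle eight tenths run from 50% to 54%: this step lies at the lower edge of that span, within a point of its end. Of these steps the half with a reaction energy of +3.7 kcal/mol or under has its saddle points at a median of 50%, the other half at 54%: in this class the bonds have come less far at the saddle points of the less uphill steps; this step is of the less uphill half. Over 154 classes computed alike the classes' saddle points lie at a median of 26% in the most downhill third of the classes, by their median reaction energies (-108.0 kcal/mol to -35.0 kcal/mol), of 39% in the middle third and of 51% in the third at the uphill end (-10.0 kcal/mol to +38.3 kcal/mol); this step's class, at +3.7 kcal/mol, stands in the last third; for related steps textbooks know this direction, the more downhill the earlier the saddle point, as the Hammond postulate. Of every 100 steps of this step's class 0 have the bond in N6-C7's place further along at the saddle point, 94 the one in N3-C5's place, and in 6 the two are level or no call can be made; in this step N3-C5 is the further along. A next step of this step's class has 3 points to allow for around the class's median: eight of ten or more of its steps keep within that; less far the less uphill that next step is.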